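Start with the ring, because everything in this step happens around it: at the saddle point the reacting atoms form a ring of eight atoms. You can trace the chain in the labelled reactant `[OH:1][CH2:4][CH2:2][NH:8][CH:7]=[O:3]`. H1 sits on O1, O1 on C4, C4 on C2, C2 on N8, N8 on C7, and C7 carries O3. H4 is the hydrogen on C4.

What has to change to reach `[H]/[N:8]=[CH:7]/[OH:3]` and `[CH3:2][CH:4]=[O:1]`? Read it off the drawn structures. O1-H1 breaks and O3-H1 forms, so the hydroxyl hydrogen ends on the formyl oxygen. C4-H4 breaks and C2-H4 forms, so a hydrogen moves from one carbon to its neighbour. C2-N8 breaks, and this cuts the molecule into two fragments. O1-C4 rises to a double bond, C7-O3 drops to a single bond, and N8-C7 rises to a double bond. That makes two bonds formed and three broken in the same step.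

Where do the structures come from? The saddle point and the minima on both sides of it were optimised at B3LYP-D3(BJ)/def2-SVP in the gas phase; every other level is a single point on those structures. Now you have questions to ask. How high is the barrier at the geometry's own level? What does each of the other levels make of it, and what of the reaction energy?

One convention before any energy: what follows is electronic energy at B3LYP-D3(BJ)/def2-SVP in the gas phase wherever nothing else is named, with each barrier counted from the minimum at the reactant end of the path.

Now the barriers: keeping the structures of the saddle point and of the minima on both sides as B3LYP-D3(BJ)/def2-SVP gave them, the barrier in electronic energy above the minimum at the reactant end of the path in the gas phase is 66.4 kcal/mol at B3LYP-D3(BJ)/def2-SVP, 68.6 kcal/mol at M06-2X/def2-TZVP and 68.3 kcal/mol at ωB97M-V/def2-TZVP.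

What about the reaction energies? At the geometry's own level the calculation finds a 12.7 kcal/mol reaction energy in electronic energy between the minima at the two ends of the path at B3LYP-D3(BJ)/def2-SVP in the gas phase. Next in the order of levels comes a 12.8 kcal/mol reaction energy in electronic energy between the minima at the two ends of the path at M06-2X/def2-TZVP//B3LYP-D3(BJ)/def2-SVP in the gas phase. The third entry is an 11.2 kcal/mol reaction energy in electronic energy between the minima at the two ends of the path at ωB97M-V/def2-TZVP//B3LYP-D3(BJ)/def2-SVP in the gas phase.

Only now the shifts in the barrier, in the same order of levels. Set against B3LYP-D3(BJ)/def2-SVP, M06-2X/def2-TZVP//B3LYP-D3(BJ)/def2-SVP raises the barrier, counted from the minimum at the reactant end of the path, by 2.2 kcal/mol, both in electronic energy in the gas phase. Set against B3LYP-D3(BJ)/def2-SVP, ωB97M-V/def2-TZVP//B3LYP-D3(BJ)/def2-SVP raises the barrier, counted from the minimum at the reactant end of the path, by 1.8 kcal/mol, both in electronic energy in the gas phase.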